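How high is the barrier when these two molecules meet, `c1coc(/[CH:1]=[CH:7]/[CH:3]=[CH2:5])c1.c1coc(C[CH:6]=[O:8])n1>>c1coc([C@@H:1]2[CH:7]=[CH:3][CH2:5][O:8][C@H:6]2Cc2ncco2)c1`, and what does the transition state look like?

On seeing the structures, the forecaster thought that an electron-rich diene would meet an unactivated aldehyde. The step drawn here, read from left to right, is a hetero-Diels-Alder reaction of a diene with a heterodienophile. Partner A is `[CH2:5]=[CH:3]/[CH:7]=[CH:1]/c1ccco1`, which bears C1, C3, C5 and C7, and partner B is `[O:8]=[CH:6]Cc1ncco1`, which bears C6 and O8.

Read the drawing before going further. C1 carries the furan ring, and the chain runs from C1 through C7 and C3 to a methylene end at C5. C6 is the carbonyl carbon, joined to O8 and to a methylene group that leads to the oxazole ring. Two bonds form, C1-C6 and C5-O8, so a ring of six atoms closes through C1, C7, C3, C5, O8 and C6. C7-C3 rises to a double bond. C1-C7 drops to a single bond, C3-C5 drops to a single bond and C6-O8 drops to a single bond.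

Now back to the forecast. The forecaster reasoned that the furyl group on C1 would raise the energy of the diene. It thought the oxazolylmethyl group on C6 would do little to the carbonyl beyond a slight inductive pull. The forecaster concluded that a carbonyl with no Lewis acid and no strongly withdrawing substituent would set the height of the barrier, and it guessed a figure from that. The forecaster reasoned that C1-C6 would be the more developed contact, since the diene terminus should pair with the carbonyl carbon, where the acceptor orbital should be concentrated. It reasoned that C5-O8 would be less developed because the oxygen lone pairs should be poor donors into the diene. The forecaster guessed a length for each bond on that reasoning. The forecaster expected a central transition state, with both bonds partly formed and the alkene shift partly developed.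

Now to the computed structures. The optimised saddle point has C1-C6 at 2.12 Å at the transition state, heading for C1-C6 at 1.55 Å at the product end of the path. The blind forecast of 2.10 Å for C1-C6 at the transition state came out 0.02 Å too short, which counts as a hit. At the ring oxygen, the same structure has C5-O8 at 1.92 Å, heading for C5-O8 at 1.41 Å at the product end of the path. On this second contact, the blind forecast of 2.35 Å for C5-O8 at the transition state came out 0.43 Å too long.

How far have the bonds come? Charges are IAO charges and bond orders are Wiberg bond orders in the IAO basis, at B3LYP-D3(BJ)/def2-SVP. The new ring bonds show a C1-C6 bond order of 0.43 at the transition state and a C5-O8 bond order of 0.43. Along the diene chain, the structure has a C7-C3 bond order of 1.49, a C1-C7 bond order of 1.33 and a C3-C5 bond order of 1.39. The carbonyl shows a C6-O8 bond order of 1.41. C1-C6 has made 45% of its change in bond order, and C5-O8 has made 44% of its change in bond order. Turning to the overall look of the saddle point, the blind forecast that the transition state would be central holds: the transition state is central. At the transition state, C1-C6 and C5-O8 are about equally far along, and along the path the bonds change in one stage.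

What passes between the two molecules at that point? In the calculation, partner A has given up 0.19 e of charge at the transition state, and partner B has taken up 0.19 e of charge at the transition state. For the frontier orbitals, the gap from the HOMO of partner A to the LUMO of partner B at B3LYP-D3(BJ)/def2-SVP, 4.5 eV, is smaller than the gap from the HOMO of partner B to the LUMO of partner A at B3LYP-D3(BJ)/def2-SVP, 5.2 eV.

That leaves the energies. Energies are given in electronic energy at ωB97M-V/def2-TZVP//B3LYP-D3(BJ)/def2-SVP in the gas phase and a barrier is counted from the separated molecules, unless something else is named. Across the whole step there is a reaction energy that comes to -25.7 kcal/mol between the separate, relaxed molecules of the two sides, in electronic energy at ωB97M-V/def2-TZVP//B3LYP-D3(BJ)/def2-SVP in the gas phase. The cost of reaching the saddle point can be split into its parts: the 27.9 kcal/mol of electronic energy to distort partner A, the 15.8 kcal/mol of electronic energy to distort partner B and the electronic interaction energy of -26.2 kcal/mol between them add up to the barrier of 17.5 kcal/mol in electronic energy above the separated molecules at B3LYP-D3(BJ)/def2-SVP in the gas phase. The climb that answers your question is a 23.1 kcal/mol barrier above the separated molecules, in electronic energy at ωB97M-V/def2-TZVP//B3LYP-D3(BJ)/def2-SVP in the gas phase. The blind forecast of 27.0 kcal/mol for the barrier in electronic energy above the separated molecules at ωB97M-V/def2-TZVP//B3LYP-D3(BJ)/def2-SVP in the gas phase came out 3.9 kcal/mol too high.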